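What would you think on seeing these two structures side by side? The forecaster thought of a ring contraction in which a saturated carbon changes partners. Here is the step with its labels: `N[C:4]1=[CH:2]O[CH2:7][C:8]([NH2:5])=[CH:6]1>>N/[C:4]([CH:2]1O[CH2:7]1)=[CH:6]/[C-:8]=[NH2+:5]`.

Read the drawing yourself. In the reactant, C7 is a methylene group in a six-membered ring, bonded to the ring oxygen and to C8. C8 bears the amino nitrogen N5. C2 is the other carbon on that oxygen. In the product a new bond C7-C2 forms and C7-C8 breaks, so C2, the oxygen and C7 make a three-membered ring that hangs on an open chain. The drawn product puts a formal negative charge on C8 and a formal positive charge on N5.

How did the forecaster get from there to an energy? It reasoned that giving up a carbon-carbon single bond for a small ring would be costly. It reasoned further that separated formal charges should add to the cost when no medium surrounds the molecule. The forecaster judged that the amino group on C8 would not make up for what is given up. The amino group on C4 was thought to help C2 accept the migrating carbon, but the forecaster judged that this help would be small. The barrier was expected to be that of a difficult step.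

And the look of the transition state? The forecaster reasoned that the product should lie above the reactant, so that the transition state should be late. It pictured C7 bridging C2 and C8, and it expected C7 to be closer to C2 than to C8.

Now turn to the calculation.

Bond orders (Wiberg, IAO basis) and IAO charges are ours, at B3LYP-D3(BJ)/def2-SVP on the geometries of the RGD1 data set. The saddle point and the energies are that set's own: electronic energies at B3LYP-D3/TZVP in the gas phase, each side as the set optimised it. The set assigned the saddle point to this reaction with a trained classifier, and it reports no path followed from it at a DFT level.

Where does C7 sit at the saddle point? The calculation gives C7-C2 at 1.78 Å and C7-C8 at 2.26 Å at the transition state. In bond orders it gives C7-C2 with a bond order of 0.58 and C7-C8 with a bond order of 0.33. On how much of each change is there: C7-C2 stands at 58% of its change in bond order, and C7-C8 stands at 68% of its change in bond order. The reacting atoms form a ring of five atoms there, and the calculation gives a synchronicity of 0.92 at the transition state.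

How high is the climb? The calculation gives a barrier above the reactant that comes to 84.4 kcal/mol. For the product side it gives a reaction energy that comes to 41.1 kcal/mol. For the way back it gives a reverse barrier of 43.3 kcal/mol above the product.

You can now go through the items one at a time. On the position of the transition state: the blind forecast that the transition state would be late holds: the transition state is late. On the forming bond: the blind forecast of 1.85 Å for C7-C2 at the transition state was 0.07 Å too long, which counts as a hit. On the breaking bond: the forecast of 2.15 Å for C7-C8 was 0.11 Å too short, which counts as a hit. On the barrier: the blind forecast of 52.0 kcal/mol for the barrier was 32.4 kcal/mol too low.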